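`C[C:6](=[C:2]=[NH:1])[CH:4](O)[C:5](=O)O`

Start with what hangs on the reacting atoms. C4 carries a hydroxyl group and the carboxyl carbon C5, and its neighbour C6 carries a methyl group. C6 is doubly bonded to C2, and C2 is doubly bonded to N1, which holds one hydrogen. The reaction as drawn is `C[C:6](=[C:2]=[NH:1])[CH:4](O)[C:5](=O)O>>[H]/[N:1]=[C:2]([C:5](=O)O)\[C:6](C)=[CH:4]/O`.

The carboxyl group moves from C4 to C2, so C5-C4 breaks and C5-C2 forms. C6-C4 rises to a double bond, and C2-C6 drops to a single bond. In the drawn product, C2 holds the carboxyl group and the imine nitrogen, while C4 is an enol carbon.

The forecaster pictured C5 bridging C4, C6 and C2 in a four-membered arrangement. The forecaster judged such a shift to be costly, since the geometry would force poor overlap at both ends. The forecaster reasoned that breaking C5-C4 would unlock the shift, so C5-C4 should stretch well before C5-C2 had formed much. The forecaster expected the transition state to lie midway, since the reorganization of the cumulene should accompany the bond shift. A single saddle should carry the path, with no intermediate on the way, and the forecaster pictured one continuous stage.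

Now the calculation. Barriers are counted from the minimum at the reactant end of the path; unless something else is named they are given in electronic energy, in the gas phase, at B3LYP-D3(BJ)/def2-SVP. By bond order is meant the Wiberg bond order in the IAO basis, by charge the IAO charge.

Look at the two bonds on C5. At 23% of the stretch of the path in which the bonds change the electronic energy at B3LYP-D3(BJ)/def2-SVP in the gas phase is 66.6 kcal/mol above the minimum at the reactant end of the path, with C5-C2 at 1.93 Å (bond order 0.28), C5-C4 at 1.67 Å (0.79).

Where does the transition state lie? The transition state lies at 41% of the stretch of the path in which the bonds change. The blind forecast that the transition state would be central holds: judged by how far the bond changes have come at the transition state, 50% on average (under 40% early, over 60% late), the transition state is central; the per cent of the stretch says where it lies on the way, which is another measure.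

How high is the climb? The calculation finds a barrier in electronic energy above the minimum at the reactant end of the path at ωB97M-V/def2-TZVP//B3LYP-D3(BJ)/def2-SVP in the gas phase that comes to 82.8 kcal/mol. Beside it stands a barrier in electronic energy above the minimum at the reactant end of the path at B3LYP-D3(BJ)/def2-SVP in the gas phase that comes to 82.0 kcal/mol. The blind forecast of 47.0 kcal/mol for the barrier in electronic energy above the minimum at the reactant end of the path at B3LYP-D3(BJ)/def2-SVP in the gas phase lies 35.0 kcal/mol under the calculated value.

Do C5-C2 and C5-C4 change together or one after the other? The blind forecast that C5-C4 would change before C5-C2 along the path has the numbers leaning against it: they put C5-C2 ahead, though not by enough on every measure for a firm call. In figures, C5-C2 is half changed at 37% of the stretch of the path in which the bonds change. Likewise, C5-C4 is half changed at 45% of that stretch.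

Next, the shape of the path. The blind forecast that the path would run in one stage holds: the path runs in one stage.

Past the transition state, C5 is the atom to watch. At 98% of the stretch of the path in which the bonds change the electronic energy at B3LYP-D3(BJ)/def2-SVP in the gas phase is 28.6 kcal/mol above the minimum at the reactant end of the path, with C5-C2 at 1.50 Å (bond order 0.92), C5-C4 at 2.43 Å (0.06).

The point at 98% of that stretch is not the path's end: its energy stands 44.9 kcal/mol above the minimum at the product end of the path. The whole step has a -16.3 kcal/mol reaction energy in electronic energy between the minima at the two ends of the path at B3LYP-D3(BJ)/def2-SVP in the gas phase.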